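The forecaster saw the structures, the bonds that change, the level and the medium, and it saw no number of the calculation. The step as drawn is `CC(C)(C)[C@@:3]1(C(F)(F)F)[CH2:5][C:9](=O)[O:8]1>>CC(C)(C)[C:3](C(F)(F)F)=[CH2:5].O=[C:9]=[O:8]`. The step drawn here, read from left to right, is a loss of carbon dioxide from a beta-lactone ([2+2] cycloreversion to an alkene). The reactant `CC(C)(C)[C@@:3]1(C(F)(F)F)[CH2:5][C:9](=O)[O:8]1` contains a four-membered ring. Going round that ring, C3 is joined to C5, C5 to the carbonyl carbon C9, C9 to the ring oxygen O8, and O8 back to C3. Besides its two ring bonds, C3 carries a tert-butyl group and a trifluoromethyl group. C5 is a methylene. On the product side, `[CH2:5]=[C:3](C(C)(C)C)C(F)(F)F` keeps both groups on C3, and `O=[C:9]=[O:8]` holds C9 and O8. Two bonds break, C5-C9 and C3-O8. C5-C3 rises to a double bond, and O8-C9 rises to a double bond in the departing molecule.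

The forecaster reasoned that C3-O8 was the weaker of the two breaking bonds. It expected that bond to stretch further than C5-C9 at the transition state. It expected C3 to take on cationic character as the oxygen left, with help from the electron-releasing tert-butyl group. The forecaster argued that the trifluoromethyl group should oppose that positive charge and should raise the barrier. It thought that opening the small ring should push the other way. The forecaster judged a four-centre process to have an intrinsic cost of its own. The estimate of the barrier would come from balancing these influences. The forecaster pictured a central transition state with one bond largely broken and the other substantially intact.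

Now the geometry, beginning with the carbon-carbon bond of the ring. The calculation starts with C5-C9 measuring 1.52 Å at the reactant end of the path. The optimised structure then has C5-C9 measuring 1.80 Å at the transition state. The forecast of 1.80 Å for C5-C9 came out exactly right, which counts as a hit. The carbon-oxygen bond comes next, and the ring begins with C3-O8 measuring 1.47 Å at the reactant end of the path. At the top of the path the structure has C3-O8 measuring 2.15 Å at the transition state. The forecast of 2.05 Å for C3-O8 came out 0.10 Å too short, which counts as a hit.

Which energy separates the two sides, and how high is the climb between them? The level is PBE0-D3(BJ)/def2-TZVP//B3LYP-D3(BJ)/def2-SVP in the gas phase and the energies are given in electronic energy, unless something else is named; a barrier is counted from the reactant at its lowest located minimum. The overall step carries a -6.9 kcal/mol reaction energy in electronic energy between the separate, relaxed molecules of the two sides at PBE0-D3(BJ)/def2-TZVP//B3LYP-D3(BJ)/def2-SVP in the gas phase. The climb from the ring comes out as a barrier in electronic energy above the reactant at its lowest located minimum at PBE0-D3(BJ)/def2-TZVP//B3LYP-D3(BJ)/def2-SVP in the gas phase that comes to 41.8 kcal/mol. The blind forecast of 38.0 kcal/mol for the barrier in electronic energy above the reactant at its lowest located minimum at PBE0-D3(BJ)/def2-TZVP//B3LYP-D3(BJ)/def2-SVP in the gas phase came out 3.8 kcal/mol too low.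

How far have the four bonds come at this structure? Bond orders are Wiberg bond orders in the IAO basis and charges are IAO charges, at B3LYP-D3(BJ)/def2-SVP. The two ring bonds that break appear as C5-C9 with a bond order of 0.54 at the transition state and C3-O8 with a bond order of 0.19. Beside them stand C5-C3 with a bond order of 1.27 and O8-C9 with a bond order of 1.47. C5-C9 has made 43% of its change in bond order, and C3-O8 has made 78% of its change in bond order. Along the path the bonds change in one stage. The two breaking bonds have made 61% of their change in bond order on average at the transition state, and the structure has a synchronicity of 0.71 at the transition state. The blind forecast that the transition state would be central does not hold: the transition state is late.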